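What can be taken as certain before any energy appears? The structures as drawn: `C[N+:2](=[CH2:4])[N-:9]C(=O)C(F)(F)F.CS[C:6]#[C:1]C>>CS[C:6]1=[C:1](C)[N:9](C(=O)C(F)(F)F)[N:2](C)[CH2:4]1`. In the molecule with the two nitrogens, N2 bears a formal positive charge and a methyl group, and it is double-bonded to the methylene carbon C4. Next to it stands N9, with a formal negative charge and a carbonyl group that carries a trifluoromethyl group. In the alkyne, C6 bears a methylthio group and C1 a methyl group. On the right, C4-C6 and N9-C1 are new bonds, and C6, C1, N9, N2 and C4 make up a five-membered ring. C4-N2 drops to a single bond, and C6-C1, triple on the left, is a double bond on the right. The step drawn here, read from left to right, is a 1,3-dipolar cycloaddition of an azomethine imine to an alkyne.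

A careful reader asks next what any barrier for this step stands on. The saddle point and the minima on both sides were optimised at B3LYP-D3(BJ)/def2-SVP, and every other level is a single point on those geometries. What does each change of level do to the barrier, and what height stands at each one? Unless the sentence names something else, read every energy as electronic energy at B3LYP-D3(BJ)/def2-SVP in the gas phase and every barrier as measured from the separated molecules.

Take first a change of basis set with the functional kept: set against B3LYP-D3(BJ)/def2-SVP, B3LYP-D3(BJ)/def2-TZVP//B3LYP-D3(BJ)/def2-SVP raises the barrier, counted from the separated molecules, by 4.0 kcal/mol; both barriers are in electronic energy in the gas phase. What does another functional do? Set against B3LYP-D3(BJ)/def2-SVP, M06-2X/6-311+G(d,p)//B3LYP-D3(BJ)/def2-SVP raises the barrier, counted from the separated molecules, by 4.8 kcal/mol; both barriers are in electronic energy in the gas phase. And that functional in a different basis set? Set against B3LYP-D3(BJ)/def2-SVP, M06-2X/def2-TZVP//B3LYP-D3(BJ)/def2-SVP raises the barrier, counted from the separated molecules, by 6.9 kcal/mol; both barriers are in electronic energy in the gas phase. A third functional remains to be checked, and here set against B3LYP-D3(BJ)/def2-SVP, ωB97X-D/6-311+G(d,p)//B3LYP-D3(BJ)/def2-SVP raises the barrier, counted from the separated molecules, by 5.5 kcal/mol; both barriers are in electronic energy in the gas phase.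

Those are differences; what are the heights themselves? The calculation starts from a barrier that comes to 8.4 kcal/mol above the separated molecules, in electronic energy at B3LYP-D3(BJ)/def2-SVP in the gas phase. In the same order of levels, next comes a barrier that comes to 12.4 kcal/mol above the separated molecules, in electronic energy at B3LYP-D3(BJ)/def2-TZVP//B3LYP-D3(BJ)/def2-SVP in the gas phase. Then stands a barrier that comes to 13.2 kcal/mol above the separated molecules, in electronic energy at M06-2X/6-311+G(d,p)//B3LYP-D3(BJ)/def2-SVP in the gas phase. The following entry is a barrier that comes to 15.3 kcal/mol above the separated molecules, in electronic energy at M06-2X/def2-TZVP//B3LYP-D3(BJ)/def2-SVP in the gas phase. The series closes with a barrier that comes to 13.9 kcal/mol above the separated molecules, in electronic energy at ωB97X-D/6-311+G(d,p)//B3LYP-D3(BJ)/def2-SVP in the gas phase.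

One question is still open: what separates the two ends of the step, the separate molecules and the ring? The optimised structures yield a -60.7 kcal/mol reaction energy between the separate, relaxed molecules of the two sides, in electronic energy at B3LYP-D3(BJ)/def2-SVP in the gas phase. Next comes a -50.9 kcal/mol reaction energy between the separate, relaxed molecules of the two sides, in electronic energy at B3LYP-D3(BJ)/def2-TZVP//B3LYP-D3(BJ)/def2-SVP in the gas phase. Then stands a -58.2 kcal/mol reaction energy between the separate, relaxed molecules of the two sides, in electronic energy at M06-2X/6-311+G(d,p)//B3LYP-D3(BJ)/def2-SVP in the gas phase. The following entry is a -54.7 kcal/mol reaction energy between the separate, relaxed molecules of the two sides, in electronic energy at M06-2X/def2-TZVP//B3LYP-D3(BJ)/def2-SVP in the gas phase. The series closes with a -59.7 kcal/mol reaction energy between the separate, relaxed molecules of the two sides, in electronic energy at ωB97X-D/6-311+G(d,p)//B3LYP-D3(BJ)/def2-SVP in the gas phase.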